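Notes to self on the ring closure across the diaminopyrazole `N[c:2]1[cH:5][n:8][nH][c:1]1N`, which gives the bicycle `NC1=CN2N[C@]12N`.

On seeing the structures, the forecaster thought of a valence isomerization inside one molecule. A five-membered ring with two amino groups is bridged across, and no second molecule takes part. Reading the drawing: C1 carries an amino group and is bonded to the ring nitrogen that bears a hydrogen. N8 is the other ring nitrogen, bonded to C5. The bond C1-N8 forms. With it a ring of three atoms appears, made of C1, N8 and the nitrogen with the hydrogen, and it shares the new bond with a ring of four atoms made of C1, C2, C5 and N8. In the product C1 has four single bonds, and the only double bond left in the skeleton is drawn between C2 and C5.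

The forecaster reasoned that the delocalized ring would have to be given up to pay for this bridge. It reasoned that the small fused rings of the product would cost energy on top of that. The amino groups were expected to help the reactant rather than the product. In the forecaster's view the amino group on C1 would have its donation wasted once C1 is a saturated bridgehead, and the other amino group would be left with only an isolated double bond to talk to. The forecaster concluded that the barrier should be very high.

On the look of the saddle point, the forecaster argued that a profile rising this steeply should put the crest close to the product. It expected the new bond to be substantially made, the ring puckered and C1 pyramidal by the time the energy tops out. The forecaster judged that the C1-N8 distance at the crest should lie nearer the final bond length than the separation across the reactant ring.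

Now the calculation, geometry before energy. As to the course, the path runs in one stage, and the saddle point has a single imaginary frequency of 610i cm-1. The calculation gives C1-N8 at 1.86 Å at the transition state, and at the far end it gives C1-N8 at 1.46 Å at the product end of the path.

For the electronic side one convention is needed: the charges are IAO charges and the bond orders are of Wiberg's kind, in the IAO basis, at B3LYP-D3(BJ)/def2-SVP. The calculation gives a bond order of 0.43 for C1-N8 at the transition state, and C1-N8 has made 39% of its change in bond order. Around the ring it gives a bond order of 0.91 for C1-C2, a bond order of 1.66 for C2-C5 and a bond order of 1.15 for C5-N8. The two atoms that join are also worth a look for their charges. The calculation starts with C1 with a charge of 0.17 e at the reactant end of the path and N8 with a charge of -0.26 e. At the top it finds C1 with a charge of 0.35 e at the transition state and N8 with a charge of -0.41 e.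

Then the energies, and the convention for them: barriers are counted from the minimum at the reactant end of the path; unless something else is named they are given in electronic energy, in the gas phase, at M06-2X/def2-TZVP//B3LYP-D3(BJ)/def2-SVP. How high is the climb? The calculation gives a barrier of 92.6 kcal/mol in electronic energy above the minimum at the reactant end of the path at M06-2X/def2-TZVP//B3LYP-D3(BJ)/def2-SVP in the gas phase. How does the choice of functional show up? The calculation finds that on this one geometry the barrier in electronic energy above the minimum at the reactant end of the path in the gas phase comes to 94.7 kcal/mol at B3LYP-D3(BJ)/def2-SVP, 90.9 kcal/mol at ωB97M-V/def2-TZVP and 92.6 kcal/mol at M06-2X/def2-TZVP. For the whole step it gives a reaction energy of 73.1 kcal/mol in electronic energy between the minima at the two ends of the path at M06-2X/def2-TZVP//B3LYP-D3(BJ)/def2-SVP in the gas phase.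

Verdicts, item by item. On the height: the blind forecast of 68.0 kcal/mol for the barrier in electronic energy above the minimum at the reactant end of the path at M06-2X/def2-TZVP//B3LYP-D3(BJ)/def2-SVP in the gas phase came out 24.6 kcal/mol too low. On where the saddle point lies along the path: the blind forecast that the transition state would be late does not hold: the saddle point is early. On the distance: the blind forecast of 1.85 Å for C1-N8 at the transition state came out 0.01 Å too short, which counts as a hit.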